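`Cl[C:1]#[CH:5].C[B:8](Cl)[Cl:6]`

Three bonds are on the board, C5-B8, C1-Cl6 and B8-Cl6, and we write them into the reaction as drawn: `Cl[C:1]#[CH:5].C[B:8](Cl)[Cl:6]>>C[B:8](Cl)/[CH:5]=[C:1](/Cl)[Cl:6]`. Let us read it slowly. On the left, B8 carries a methyl group and two chlorines, one of them Cl6, and the alkyne has a hydrogen on C5 and a chlorine on C1. On the right, C5-B8 is a new bond, C1-Cl6 is a new bond, and B8-Cl6 is lost. So C1 ends up with two chlorines, C5 keeps its hydrogen, and B8 keeps its methyl group and its other chlorine. The link between C5 and C1 is drawn triple on the left and double on the right. As drawn, from left to right, this step is a haloboration of an alkyne, boron and the halogen adding to one side over four centres.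

Now for what we cannot read off the drawing. How high is the barrier on the way from the two separate molecules to the product? How much energy lies between the two sides? And how far apart do those numbers lie from one level of theory to the next?

The saddle point and the minima on both sides were optimised at B3LYP-D3(BJ)/def2-SVP, in gas phase, and every other level we look at is a single point on those geometries. The level is B3LYP-D3(BJ)/def2-SVP in the gas phase and the energies are given in electronic energy, unless something else is named; a barrier is counted from the separated molecules. Starting from the pair `C#CCl` and `CB(Cl)Cl`, the calculation finds a 14.4 kcal/mol barrier at B3LYP-D3(BJ)/def2-SVP in the gas phase, in electronic energy, above the separated molecules. For the two sides, with `CB(Cl)C=C(Cl)Cl` on the right, it has a reaction energy of -25.4 kcal/mol at B3LYP-D3(BJ)/def2-SVP in the gas phase, in electronic energy, between the separate, relaxed molecules of the two sides.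

We take the levels in the order of their names, and where a name comes with two basis sets we put those side by side.

What happens if we swap the basis set and leave the rest of the name alone? That single point gives a 13.1 kcal/mol barrier at B3LYP-D3(BJ)/6-31G(d)//B3LYP-D3(BJ)/def2-SVP in the gas phase, in electronic energy, above the separated molecules. Beside it we write a reaction energy of -27.8 kcal/mol at B3LYP-D3(BJ)/6-31G(d)//B3LYP-D3(BJ)/def2-SVP in the gas phase, in electronic energy, between the separate, relaxed molecules of the two sides. From B3LYP-D3(BJ)/def2-SVP to B3LYP-D3(BJ)/6-31G(d)//B3LYP-D3(BJ)/def2-SVP the barrier, counted from the separated molecules, falls by 1.3 kcal/mol; both barriers are in electronic energy in the gas phase.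

Now a new name goes on the board, with two basis sets to hold side by side. We begin with the basis set we have just used, and here we note an 18.0 kcal/mol barrier at M06-2X/6-31G(d)//B3LYP-D3(BJ)/def2-SVP in the gas phase, in electronic energy, above the separated molecules. The same single point carries a reaction energy of -24.5 kcal/mol at M06-2X/6-31G(d)//B3LYP-D3(BJ)/def2-SVP in the gas phase, in electronic energy, between the separate, relaxed molecules of the two sides. From B3LYP-D3(BJ)/def2-SVP to M06-2X/6-31G(d)//B3LYP-D3(BJ)/def2-SVP the barrier, counted from the separated molecules, rises by 3.6 kcal/mol; both barriers are in electronic energy in the gas phase.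

The same name with its other basis set comes next, and its line on the board has a 19.6 kcal/mol barrier at M06-2X/6-311+G(d,p)//B3LYP-D3(BJ)/def2-SVP in the gas phase, in electronic energy, above the separated molecules. For the two sides we write a reaction energy of -21.6 kcal/mol at M06-2X/6-311+G(d,p)//B3LYP-D3(BJ)/def2-SVP in the gas phase, in electronic energy, between the separate, relaxed molecules of the two sides. From B3LYP-D3(BJ)/def2-SVP to M06-2X/6-311+G(d,p)//B3LYP-D3(BJ)/def2-SVP the barrier, counted from the separated molecules, rises by 5.2 kcal/mol; both barriers are in electronic energy in the gas phase.

Two names remain, both with the basis set of the optimisation. What do they give for this saddle point? The calculation has an 11.7 kcal/mol barrier at PBE0-D3(BJ)/def2-SVP//B3LYP-D3(BJ)/def2-SVP in the gas phase, in electronic energy, above the separated molecules. Next to that stands a reaction energy of -28.2 kcal/mol at PBE0-D3(BJ)/def2-SVP//B3LYP-D3(BJ)/def2-SVP in the gas phase, in electronic energy, between the separate, relaxed molecules of the two sides. From B3LYP-D3(BJ)/def2-SVP to PBE0-D3(BJ)/def2-SVP//B3LYP-D3(BJ)/def2-SVP the barrier, counted from the separated molecules, falls by 2.7 kcal/mol; both barriers are in electronic energy in the gas phase.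

The last name on our list gives a 17.9 kcal/mol barrier at ωB97X-D/def2-SVP//B3LYP-D3(BJ)/def2-SVP in the gas phase, in electronic energy, above the separated molecules. For the two sides we note a reaction energy of -24.4 kcal/mol at ωB97X-D/def2-SVP//B3LYP-D3(BJ)/def2-SVP in the gas phase, in electronic energy, between the separate, relaxed molecules of the two sides. From B3LYP-D3(BJ)/def2-SVP to ωB97X-D/def2-SVP//B3LYP-D3(BJ)/def2-SVP the barrier, counted from the separated molecules, rises by 3.5 kcal/mol; both barriers are in electronic energy in the gas phase.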